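Question: which bonds does this step make and break, and where does the calculation place it within its class?

Answer: the step as drawn is `C[Si](C)(C)C[C@@H:6]([C:8](C)=[O:5])[SiH3:9]>>C[Si](C)(C)C/[CH:6]=[C:8](/C)[O:5][SiH3:9]`. C6 carries one hydrogen, the silyl group on Si9, the carbonyl carbon C8 and a methylene group, and that methylene group bears a trimethylsilyl group. C8 carries a methyl group and the doubly bonded oxygen O5. Si9 carries three hydrogens besides C6. As drawn, from left to right, this step is a 1,3-shift of a silyl group from carbon to oxygen.

The left side is a ketone with silicon on the carbon next to its carbonyl group, and C6 is drawn there as a stereocentre. The right side is a silyl enol ether: O5 is bonded to C8 and Si9, and C6 and C8 are the two ends of a carbon-carbon double bond. The new bond on the product side is Si9-O5. The bond that is gone is Si9-C6. C6-C8 rises to a double bond, and C8-O5 drops to a single bond. The double bond is drawn with the methylene group and O5 on the same side.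

One set of geometries, optimised at B3LYP-D3(BJ)/def2-SVP, serves both levels; all energies are electronic energies in the gas phase; each reaction energy is taken between the reactant and the product, each at its lowest located minimum. The reaction energy of this step is -13.2 kcal/mol at M06-2X/def2-TZVP, -9.6 kcal/mol at ωB97M-V/def2-TZVP, a shift of +3.6 kcal/mol. For this class (203 counted steps), shifts run from +2.5 kcal/mol to +3.4 kcal/mol in eight cases of ten, with a median of +2.9 kcal/mol; among those counted, this step lies over that span. On a further step of the class, add 2.9 kcal/mol to the value at M06-2X/def2-TZVP, and the result estimates its reaction energy at ωB97M-V/def2-TZVP; the margin is 0.5 kcal/mol, as far as that span reaches from the median; what the margin covers is the shift's spread among the counted steps, not the error of either level. This step by the rule: -13.2 kcal/mol plus 2.9 kcal/mol comes to -10.3 kcal/mol; the value computed at ωB97M-V/def2-TZVP is -9.6 kcal/mol; the difference, 0.7 kcal/mol, is outside the margin.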